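`Cc1cc(-c2cc[cH:2][c:1]([NH:6][C:7](=[O:3])[CH3:5])c2)c2ccccc2[n+]1[O-]`

The part that moves is the bond C7-N6, joining the carbonyl carbon to the amide nitrogen, and the groups on those atoms swing around it. Here is the whole molecule, with start and end drawn alike: `Cc1cc(-c2cc[cH:2][c:1]([NH:6][C:7](=[O:3])[CH3:5])c2)c2ccccc2[n+]1[O-]`

What happens here is a rotation about the carbon-nitrogen bond of an N-aryl amide. C7 carries O3 and the methyl carbon C5, while N6 carries H6 and the ring carbon C1. That ring is a benzene ring, joined by a single bond to a quinoline whose ring nitrogen bears an oxide and whose neighbouring carbon bears a methyl group. The side of O3 is held by H6 in the starting form and by C1 in the final form. The source is the neural network potential OrbMol v2.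

Before any numbers, the forecaster had only the drawing to think with. It took the starting form for the less favoured cis amide, with the aryl ring pushed against the methyl C5 and turned out of the amide plane, losing some conjugation. The final form it read as the ordinary trans anilide, where the ring can lie nearly flat, an ortho ring hydrogen can touch O3, and the carbonyl and nitrogen-hydrogen dipoles sit better, and it therefore called the motion downhill. The barrier, it reasoned, comes from breaking the overlap between the nitrogen lone pair and the carbonyl, and an aryl group already draws on that lone pair, which weakens the resonance compared with a simple alkyl amide. The distant quinoline oxide it judged a minor electron-withdrawing influence, with no contact with the moving part. At the saddle point it pictured nitrogen going pyramidal and the axis stretching as it lost its partial double-bond character.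

Read electronic energy, gas phase, counted from the start, save where noted. The calculation gives a climb of 13.8 kcal/mol in electronic energy to the saddle point and 13.1 kcal/mol as a free energy barrier after Grimme. Only one starting conformer was followed. How did the barrier call hold up? On the barrier the forecaster said 13.0 kcal/mol, which is 0.8 kcal/mol too low. Where does the motion finish? The end lies 2.0 kcal/mol below the start in electronic energy. In free energy the end lies at -2.6 kcal/mol against the start. And the downhill call? On end minus start the forecaster said -3.0 kcal/mol, which is 1.0 kcal/mol too low.

Now the geometry, starting with the stretch of the amide bond. At the top of the barrier C7-N6 comes to 1.45 Å; it is 1.38 Å in the starting form and 1.37 Å in the final form. The guess for the axis at the saddle point, 1.44 Å, lay 0.01 Å too short. What does nitrogen do? The angle sum at N6 is 359° in the starting form, about 340° at the top of the barrier and 359° in the final form. The torsion O3-C7-N6-H6 reads 69° at the top of the barrier, against about 5° in the starting form and about -175° in the final form. At the top of the barrier the torsion O3-C7-N6-C1 comes to -61°; it is about 180° in the starting form and about -5° in the final form. At the top of the barrier both groups on N6 lean toward O3, one on each face of the carbonyl plane. Did the carbonyl side take part? At the top of the barrier C7-O3 comes to 1.20 Å; it is 1.21 Å in the starting form and 1.21 Å in the final form. At the top of the barrier C7-C5 comes to 1.50 Å; it is 1.51 Å in the starting form and 1.51 Å in the final form. What about the aryl ring? A turn about N6-C1 comes with the motion. In the starting form the tilt about N6-C1, counted from flat, is about 45°, at the top of the barrier about 30°, in the final form about 25°.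

Two caveats for my notes. Only one of the two ways over the top was computed. The same profile carries a return barrier of 15.8 kcal/mol in electronic energy. The potential was trained on ωB97M-V/def2-TZVPD.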